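Look at what is drawn. The diene `[CH2:6]=[CH:2][C:8](=[CH2:4])F` carries fluorine on C8, the diene `[CH2:6]=[CH:2][C:8](=[CH2:4])OC` carries a methoxy group on that same carbon, and you meet the same partner in both cases, `O=C1C=CC(=O)[C:3](Br)=[CH:1]1`. On that partner, C3 bears the bromine and C1 bears a hydrogen, and each of them is bonded to a carbonyl carbon. Which bonds must change? C6-C3 and C4-C1 form, C2-C8 rises to a double bond, and C6-C2, C8-C4 and C3-C1 each drop to a single bond. Where does the varied group sit? C8 gains no new bond, but it stands next to C4, which does.

What would you expect from the structures alone? The forecaster reasoned that the strongly electron-poor quinone would draw on the highest occupied orbital of the diene. The forecaster argued that anything raising that orbital should lower the barrier. A methoxy group was expected to act as a powerful pi donor. Fluorine was expected to be a much weaker donor that pulls density away from the diene. The forecaster concluded that the methoxy member should have the lower barrier and guessed a size for the gap.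

The level is ωB97M-V/def2-TZVP//B3LYP-D3(BJ)/def2-SVP in the gas phase and the energies are given in electronic energy, unless something else is named; a barrier is counted from the separated molecules. On direction: the blind forecast that the methoxy member would have the lower barrier holds: the barrier in electronic energy above the separated molecules at ωB97M-V/def2-TZVP//B3LYP-D3(BJ)/def2-SVP in the gas phase for the fluoro member, 15.4 kcal/mol, is higher than that for the methoxy member, 12.8 kcal/mol. The blind forecast of 4.0 kcal/mol for the gap by which the methoxy member would lie below the other, both barriers taken in electronic energy above the separated molecules at ωB97M-V/def2-TZVP//B3LYP-D3(BJ)/def2-SVP in the gas phase, came out 1.4 kcal/mol too large, which counts as a hit. In the calculation, the barrier in electronic energy above the separated molecules at ωB97M-V/def2-TZVP//B3LYP-D3(BJ)/def2-SVP in the gas phase of the fluoro member lies 2.6 kcal/mol above that of the methoxy member.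

What do you find at the two transition states? Bond orders are Wiberg bond orders in the IAO basis and charges are IAO charges, at B3LYP-D3(BJ)/def2-SVP. The group stands next to C4. The bonds to ask about are C4-C1 and then C6-C3. Take the fluoro member: at the transition state of the fluoro member, C6-C3 is less advanced than C4-C1. Now the methoxy member: at the transition state of the methoxy member, C6-C3 is less advanced than C4-C1. How evenly do the bonds change? The synchronicity at the transition state of the fluoro member, 0.71, is larger than that at the transition state of the methoxy member, 0.46. Where do the two members stand on the path? The transition state is early in both members. And the overall progress, with the charges on the carbons that gain a bond? The two members are about the same in the mean share of their change in bond order that the two forming bonds have made, the charge on C6, the charge on C4 and the charge on C1, all at the transition state. Now turn to the carbon that bears the bromine: the charge on C3 at the transition state of the fluoro member, -0.13 e, is more positive than that at the transition state of the methoxy member, -0.16 e.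

Where does the step end? The reaction energy in electronic energy between the separate, relaxed molecules of the two sides at ωB97M-V/def2-TZVP//B3LYP-D3(BJ)/def2-SVP in the gas phase for the methoxy member, -46.9 kcal/mol, is lower than that for the fluoro member, -45.8 kcal/mol. What do the barriers look like at the geometry's own level? The barrier in electronic energy above the separated molecules at B3LYP-D3(BJ)/def2-SVP in the gas phase for the methoxy member, 4.8 kcal/mol, is lower than that for the fluoro member, 8.8 kcal/mol.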